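Read from the drawing `Fc1c(F)c(F)c(N2CC[C:2](=[O+:8][O-:4])CC2)c(F)c1F>>Fc1c(F)c(F)c(N2CC[C:2]3(CC2)[O:4][O:8]3)c(F)c1F`, the bonds at stake both start at C2: C2-O4 forms, and C2-O8 drops to a single bond. The reactant carries its formal charges on the oxygens, the negative one on O4 and the positive one on O8, and the product carries none, with C2, O4 and O8 closed into a ring. The molecule also holds a six-membered ring with one nitrogen atom in it. C2 stands opposite that nitrogen, with two methylene groups between them on either side.

The one change in this pair sits on the nitrogen. The pentafluorophenyl member `[O-:4][O+:8]=[C:2]1CCN(c2c(F)c(F)c(F)c(F)c2F)CC1` bears five fluorine atoms on its aryl ring, and the phenyl member `[O-:4][O+:8]=[C:2]1CCN(c2ccccc2)CC1` bears hydrogen atoms at those positions. Everything else in the two reactions is drawn alike, the atoms C2, O4 and O8 included. The changed group stands on no atom that gains or loses a bond, and on no neighbour of one: three bonds separate the nitrogen from C2.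

What does a change at that distance do to the barrier of the ring closure? Does it reach the reacting atoms at the saddle point, in the C2-O4 distance or in the charges on C2 and O4? And where does the step end in each member?

What follows is electronic energy at ωB97M-V/def2-TZVP on geometries from B3LYP-D3(BJ)/def2-SVP in the gas phase, with each barrier counted from the reactant at its lowest located minimum, wherever nothing else is named. Between the two structures, going from the pentafluorophenyl member to the phenyl member raises the barrier in electronic energy above the reactant at its lowest located minimum at ωB97M-V/def2-TZVP//B3LYP-D3(BJ)/def2-SVP in the gas phase by 1.3 kcal/mol, from 18.1 kcal/mol to 19.4 kcal/mol.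

Now the two saddle points, one beside the other. By bond order is meant the Wiberg bond order in the IAO basis, by charge the IAO charge, at B3LYP-D3(BJ)/def2-SVP. As for the place of each on the path, the transition state is early in both members. The bond to ask about is C2-O4, the one that forms, along with the charges on the atoms it joins. In the optimised structures, the two members are about the same in the C2-O4 distance, the charge on C2 and the charge on O4, all at the transition state.

Beyond the saddle point the ring closes, and the open question is where each member ends. The calculation finds that the reaction energy in electronic energy between the reactant and the product, each at its lowest located minimum at ωB97M-V/def2-TZVP//B3LYP-D3(BJ)/def2-SVP in the gas phase for the pentafluorophenyl member, -26.2 kcal/mol, and that for the phenyl member, -25.4 kcal/mol, are about the same.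

A final look at the same pair of barriers comes from the method that supplied the geometries: the barrier in electronic energy above the reactant at its lowest located minimum at B3LYP-D3(BJ)/def2-SVP in the gas phase for the phenyl member, 22.0 kcal/mol, is higher than that for the pentafluorophenyl member, 20.7 kcal/mol.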